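The forecaster reasoned that the weak spot of this molecule should be the bond between its two neighbouring carbonyl carbons. Here is the step as drawn, so that you can read along: `F[C:6]1=[C:4](F)[C:10](=[O:3])[C:9](=[O:5])[O:8]1>>[O+:5]#[C-:9].F[C:6](=[O:8])[C:4](F)=[C:10]=[O:3]`. As drawn, from left to right, this step is a loss of carbon monoxide from a furan-2,3-dione to an alpha-oxoketene.

What can you read off the structures? The five-membered ring runs through O8, C6, C4, C10 and C9, and each of C4 and C6 carries a fluorine. C9 is bonded to O8 and to C10, and it carries O5 in a carbonyl group. C10 carries O3 in a second carbonyl group. Two bonds break, O8-C9 and C9-C10, and C9 leaves with O5 as carbon monoxide.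

So how far should each bond have stretched at the transition state? The forecaster argued that adjacent carbonyl groups would repel through their dipoles. C9-C10 was thought to be long and electron-poor. It should stretch first and be far along at the transition state. The forecaster reasoned that O8-C9 would be the stronger bond and that it would profit only late from the developing triple bond to O5. That bond should be lengthened less at the transition state. The forecaster concluded that the transition state would be central, with the carbon-carbon bond largely broken and the carbon-oxygen bond only partly broken. And how high should the barrier be? The forecaster argued that opening the ring should lower the barrier only modestly. It guessed a length for each of the two bonds and a height for the barrier.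

Now to the calculation. The optimised ring has O8-C9 measuring 1.42 Å at the reactant end of the path and C9-C10 measuring 1.56 Å. At the top of the path you meet a saddle point with a single imaginary frequency of 243i cm-1. The optimised structure there has O8-C9 measuring 2.27 Å at the transition state. The forecast of 1.72 Å for O8-C9 turned out 0.55 Å too short. The other breaking bond comes out with C9-C10 measuring 1.98 Å. The forecast of 2.05 Å for C9-C10 turned out 0.07 Å too long, which counts as a hit.

Bond orders are Wiberg bond orders in the IAO basis and charges are IAO charges, at B3LYP-D3(BJ)/def2-SVP. How far have these bonds come at the transition state? The two breaking bonds carry a bond order of 0.13 for O8-C9 at the transition state and a bond order of 0.42 for C9-C10. Three further bonds in the same structure carry a bond order of 2.46 for C9-O5, a bond order of 1.40 for C10-C4 and a bond order of 1.92 for C10-O3. O8-C9 stands at 86% of its change in bond order, and C9-C10 stands at 51% of its change in bond order. The two breaking bonds have made 69% of their change in bond order on average. The blind forecast that the transition state would be central does not hold: this is a late transition state. For the sequence, along the path C9-C10 lags behind O8-C9. The blind forecast that C9-C10 would stretch first and be the more broken bond does not hold. What does the imaginary mode do? Of the stretching of the two breaking bonds in the imaginary mode, C9-C10 makes up 86%.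

Now the climb itself. The setting, unless another is named: enthalpy, ωB97M-V/def2-TZVP//B3LYP-D3(BJ)/def2-SVP, the gas phase, with a barrier measured from the minimum at the reactant end of the path. For the step as a whole, the calculation gives a reaction energy of 1.5 kcal/mol at ωB97M-V/def2-TZVP//B3LYP-D3(BJ)/def2-SVP in the gas phase, in enthalpy, between the minima at the two ends of the path. What does a continuum medium do to the climb? At B3LYP-D3(BJ)/def2-SVP, in electronic energy, the SMD (solvation model based on density) continuum model of acetonitrile in place of the gas phase raises the barrier, counted from the reactant at its lowest located minimum, by 2.3 kcal/mol. And the barrier across the levels? One set of structures, the saddle point and the minima on both sides as optimised at B3LYP-D3(BJ)/def2-SVP, gives a barrier in enthalpy above the minimum at the reactant end of the path in the gas phase of 15.2 kcal/mol at B3LYP-D3(BJ)/def2-SVP, 13.6 kcal/mol at B3LYP/6-31G(d), 13.5 kcal/mol at M06-2X/6-311+G(d,p), 14.9 kcal/mol at M06-2X/def2-TZVP and 14.0 kcal/mol at ωB97M-V/def2-TZVP. The blind forecast of 32.0 kcal/mol for the barrier in enthalpy above the minimum at the reactant end of the path at ωB97M-V/def2-TZVP//B3LYP-D3(BJ)/def2-SVP in the gas phase turned out 18.0 kcal/mol too high.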